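Let us write the step on the board: `O1CCC(C[C@@H](c2ccc(cc2)S(=O)(C2CC2)=O)C(=O)Nc2nc([C:6](=[CH2:5])C)cs2)CC1.[CH2:2][N:8](C)C>>C1COCCC1C[C@@H](c1ccc(cc1)S(C1CC1)(=O)=O)C(=O)Nc1scc([C:6]([CH2:5][CH2:2][N:8](C)C)C)n1`.

The forecaster thought right away of a radical addition: the carbon radical at C2 should attack the terminal carbon C5 and the spin should move onto C6. It reasoned that C6 would become a tertiary radical stabilised by its methyl group and by conjugation with the thiazole ring. It expected a clearly exothermic step and an early transition state.

The forecaster argued that the nitrogen lone pair should make the radical at C2 strongly nucleophilic. The same donation would stabilise that radical, and the forecaster reasoned that losing part of it on addition would raise the barrier relative to a simple alkyl radical. The forecaster judged the thiazole ring an electron-poor counterweight that should lower the alkene's acceptor orbital and add a favourable polar component. It thought the methyl group on C6 would not hinder attack at C5. Attack at that terminal methylene should have a small intrinsic barrier. It expected the contacts holding the partners together to be partly given up, which should add a little. Because the step should be exothermic and early, the forecaster expected the forming C5-C2 bond to remain long, well beyond a normal carbon-carbon single bond. The forecaster guessed one figure for the barrier and another for that length.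

Now we turn to the calculation. The step is an addition of a carbon radical at the unsubstituted end of a vinyl arene. The source of both geometries and energies is a neural network potential, OrbMol v2. Before we write any energy, we note that gas-phase electronic energy is meant, counted from the partners' complex.

For the two sides of the step we write down a reaction energy of -19.0 kcal/mol, from the first minimum to the last. Now the height of the step. The computation shows a barrier of 9.0 kcal/mol. The blind guess of 7.0 kcal/mol for the barrier lies 2.0 kcal/mol under the calculated value. One arrangement and conformer of the partners was followed, and a lower one is not ruled out.

Next we go through the bonds one at a time. The alkene bond of the substrate shows C5-C6 of length 1.33 Å at the reactant end, C5-C6 measuring 1.36 Å at the saddle and C5-C6 measuring 1.49 Å at the path's product end. In the dimethylaminomethyl radical we look at the bond from nitrogen to the radical carbon, with an N8-C2 length of 1.38 Å at the path's reactant end, N8-C2 measuring 1.38 Å at the saddle point and N8-C2 measuring 1.45 Å at the path's end.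

That leaves the new bond, which the optimised structures give as C5-C2 measuring 1.55 Å at the product end of the path and C5-C2 measuring 2.29 Å at the transition state. The guess of 2.30 Å for C5-C2 is 0.01 Å longer than the calculated value. The potential imitates ωB97M-V with def2-TZVPD.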